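The forecaster thought of a nitrone meeting a terminal alkyne. I write the step down as drawn: `COC(=O)C[N+:8](=[CH2:3])[O-:9].FC(F)C[C:1]#[CH:6]>>COC(=O)C[N:8]1[CH2:3][C:1](CC(F)F)=[CH:6][O:9]1`.

The step drawn here, read from left to right, is a 1,3-dipolar cycloaddition of a nitrone to an alkyne.

Partner A is `[CH2:3]=[N+:8]([O-:9])CC(=O)OC`, which bears C3, N8 and O9, and partner B is `[CH:6]#[C:1]CC(F)F`, which bears C1 and C6.

I read the structures atom by atom. C3 is a methylene end, doubly bonded to N8. N8 bears a formal plus charge and O9 a formal minus charge. N8 also carries a methylene group that leads to the ester group. C1 is the internal alkyne carbon, and its chain ends in the difluoromethyl group. C6 is the terminal alkyne carbon. Two bonds form. C3-C1 forms. O9-C6 forms. C3-N8 drops to a single bond. C1-C6 drops to a double bond. The product holds a ring of five atoms: N8, C3, C1, C6 and O9.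

I take the forecast in order: barrier, lengths, saddle. The forecaster judged the alkyne a somewhat poor partner for this dipole. It reasoned that the alkyne would have to bend on the way to the saddle. The barrier should then land above what an activated partner would give. The forecaster expected C3-C1 to be the shorter of the two forming bonds at the saddle. It reasoned, mistakenly, that the nitrone carbon would carry the larger coefficient in its filled orbital; in a nitrone the larger HOMO coefficient lies on the oxygen. It expected O9-C6 to stay noticeably longer. The forecaster reasoned that the step would release a great deal of energy. It concluded that the saddle would lie early, with both forming bonds still long.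

Now I turn to the calculation. I start with the carbon-carbon contact. The optimised saddle point has a C3-C1 distance of 2.23 Å at the transition state.

The forecast of 2.20 Å for C3-C1 was 0.03 Å too short, which counts as a hit.

Next I look at the oxygen end. The same structure has an O9-C6 distance of 2.11 Å.

The forecast of 2.42 Å for O9-C6 was 0.31 Å too long.

I want a yardstick for those two contacts. The product end of the path has a C3-C1 distance of 1.51 Å at the product end of the path and an O9-C6 distance of 1.36 Å.

Distances alone are a crude gauge, so I move to electron counts. By bond order is meant the Wiberg bond order in the IAO basis, by charge the IAO charge, at B3LYP-D3(BJ)/def2-SVP.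

The forming bonds come out with a bond order of 0.32 for C3-C1 at the transition state and a bond order of 0.31 for O9-C6. Among the old bonds, the saddle point carries a bond order of 1.40 for C3-N8, a bond order of 2.51 for C1-C6 and a bond order of 1.24 for N8-O9. I put those on a scale from reactant to product. C3-C1 stands at 32% of its change in bond order, and O9-C6 stands at 28% of its change in bond order. On average the two forming bonds stand at 30% of their change in bond order. C3-C1 and O9-C6 are about equally far along at the transition state, with a synchronicity of 0.94 at the transition state. The path has a single stage.

On where the saddle sits along the path, the blind forecast that the transition state would be early holds: this is an early transition state.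

Now the charges, atom by atom. On the nitrone carbon I read -0.25 e on C3 at the reactant end of the path and -0.20 e on C3 at the transition state. The nitrone oxygen has -0.50 e on O9 at the reactant end of the path and -0.42 e on O9 at the transition state. The internal alkyne carbon has -0.05 e on C1 at the reactant end of the path and -0.10 e on C1 at the transition state. The terminal alkyne carbon has -0.23 e on C6 at the reactant end of the path and -0.15 e on C6 at the transition state. Then I count by molecule. Partner A has given up 0.03 e of charge at the transition state, and partner B has taken up 0.03 e of charge at the transition state.

The frontier orbitals come next. Partner A has the HOMO of partner A at -6.3 eV at B3LYP-D3(BJ)/def2-SVP and the LUMO of partner A at -0.9 eV at B3LYP-D3(BJ)/def2-SVP. Partner B has the HOMO of partner B at -7.8 eV at B3LYP-D3(BJ)/def2-SVP and the LUMO of partner B at 0.7 eV at B3LYP-D3(BJ)/def2-SVP. The gap from the HOMO of partner A to the LUMO of partner B at B3LYP-D3(BJ)/def2-SVP, 7.0 eV, and the gap from the HOMO of partner B to the LUMO of partner A at B3LYP-D3(BJ)/def2-SVP, 6.9 eV, are about the same.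

Now I need energies. Unless something else is named, an energy here is an enthalpy at ωB97X-D/def2-TZVP on geometries from B3LYP-D3(BJ)/def2-SVP in the gas phase and a barrier is counted from the separated molecules.

The whole step comes with a reaction energy of -49.0 kcal/mol in enthalpy between the separate, relaxed molecules of the two sides at ωB97X-D/def2-TZVP//B3LYP-D3(BJ)/def2-SVP in the gas phase.

I split the climb by partner. The 13.0 kcal/mol of electronic energy to distort partner A, the 10.6 kcal/mol of electronic energy to distort partner B and the electronic interaction energy of -20.0 kcal/mol between them add up to the barrier of 3.6 kcal/mol in electronic energy above the separated molecules at B3LYP-D3(BJ)/def2-SVP in the gas phase.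

I check the effect of the medium on that climb. Going from the gas phase to the SMD (solvation model based on density) continuum model of acetonitrile at B3LYP-D3(BJ)/def2-SVP, in electronic energy, raises the barrier, counted from the separated molecules, by 5.2 kcal/mol. Going from the gas phase to the SMD (solvation model based on density) continuum model of toluene at B3LYP-D3(BJ)/def2-SVP, in electronic energy, raises the barrier, counted from the separated molecules, by 3.0 kcal/mol.

The enthalpy barrier remains, and I go through it method by method. On the geometries optimised at B3LYP-D3(BJ)/def2-SVP, the saddle point's and those of the minima on both sides, the barrier in enthalpy above the separated molecules in the gas phase comes to 4.6 kcal/mol at B3LYP-D3(BJ)/def2-SVP, 7.4 kcal/mol at M06-2X/6-31G(d), 13.1 kcal/mol at M06-2X/def2-TZVP, 11.9 kcal/mol at ωB97M-V/def2-TZVP and 14.1 kcal/mol at ωB97X-D/def2-TZVP.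

The blind forecast of 15.0 kcal/mol for the barrier in enthalpy above the separated molecules at ωB97X-D/def2-TZVP//B3LYP-D3(BJ)/def2-SVP in the gas phase was 0.9 kcal/mol too high, which counts as a hit.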